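Two bonds change in `CSC(=O)C#CC(C)([N:3]1Cc2ccccc2C1)C.C=C[CH2:4][Br:7]>>O=C(SC)C#CC(C)(C)[N+:3]1(Cc2c(cccc2)C1)[CH2:4]C=C.[Br-:7]`: N3-C4 forms and C4-Br7 breaks. The drawing shows a substitution of halide by a tertiary amine.

Now the groups around those atoms. The substrate carries a five-membered ring fused to a benzene ring. N3 is a member of that ring, with a methylene group on each side, and its third neighbour is a carbon bearing two methyl groups and an alkyne that runs on to a methyl thioester. In the allyl bromide, C4 is a methylene group with Br7 on one side and a vinyl group on the other. In the product, N3 has four carbon neighbours and a formal positive charge, and Br7 is a bromide anion.

That drawing leaves a few practical questions. How close are N3 and C4 in the transition state, and how far apart are C4 and Br7? Which partner gives up charge? How high does the barrier lie?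

The transition state has lengths of 1.94 Å for N3-C4 and 2.67 Å for C4-Br7 at the saddle. For comparison, the reactant side has a C4-Br7 distance of 1.96 Å in the path's first minimum, and the product side has N3-C4 at 1.53 Å at the product end.

For the bonding, GFN2-xTB provided both the charges and the Wiberg bond orders. How much of each bond is present at the transition state? The computed structure shows an N3-C4 bond order of 0.41 at the saddle point and a C4-Br7 bond order of 0.37.

Now the charge, which tells us which molecule is giving electrons to which. The substrate has given up charge at the transition state, and the allyl bromide has taken up charge at the transition state.

That leaves the height of the step. Behind the structures and energies stands OrbMol v2, a neural network potential. For the energy, barriers start from the complex of the two partners, in gas-phase electronic energy, where nothing else is named. For this step the computation yields a barrier of 31.6 kcal/mol. A single initial conformer stands behind the barrier. The potential approximates ωB97M-V/def2-TZVPD.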